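`C[N+:7](C)([O-:8])[C:1]1(C2CC2)CC[CH2:4]1`

Notes to self on one saddle point and the several numbers it carries.

Start with the reactant as drawn. N7 carries a formal positive charge, two methyl groups and O8, and O8 carries a formal negative charge. N7 is joined to C1, and C1 also bears a cyclopropyl group. The ring carrying the cyclopropyl group has four members. C4 is the ring neighbour of C1, and C4 bears H4. Read along the atoms, O8 is tied to N7, N7 to C1, C1 to C4 and C4 to H4, so the oxygen and this hydrogen stand at the two ends of one chain.

The reaction as drawn: `C[N+:7](C)([O-:8])[C:1]1(C2CC2)CC[CH2:4]1>>C[N:7](C)[OH:8].C1CC1[C:1]1=[CH:4]CC1`.

As drawn, from left to right, this step is a Cope elimination.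

In the drawing, H4-O8 forms, H4-C4 breaks and C1-N7 breaks. C4-C1 rises to a double bond. The nitrogen fragment leaves as `CN(C)O`, and the ring remains in `C1=C(C2CC2)CC1`.

So what is open? How high does the saddle point stand? From which point is that height counted? What becomes of the number when the same structures are treated with other methods? And where does the step end up relative to its start?

One note before any energy: unless the sentence names something else, read every energy as electronic energy at ωB97M-V/def2-TZVP on geometries from B3LYP-D3(BJ)/def2-SVP in the gas phase and every barrier as measured from the reactant at its lowest located minimum.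

For the height of the saddle point, the calculation finds a barrier that comes to 32.1 kcal/mol above the reactant at its lowest located minimum, in electronic energy at ωB97M-V/def2-TZVP//B3LYP-D3(BJ)/def2-SVP in the gas phase.

Now the starting point of the count. The minimum at the reactant end of the path is a starting point of its own. That count yields a barrier that comes to 32.1 kcal/mol above the minimum at the reactant end of the path, in electronic energy at ωB97M-V/def2-TZVP//B3LYP-D3(BJ)/def2-SVP in the gas phase.

Next the method. The structures stay as optimised, and the energy evaluated on them is what changes. The barrier in electronic energy above the reactant at its lowest located minimum in the gas phase, always with the saddle point and the minima on both sides as optimised at B3LYP-D3(BJ)/def2-SVP, comes to 22.0 kcal/mol at B3LYP-D3(BJ)/def2-SVP, 32.7 kcal/mol at M06-2X/6-311+G(d,p), 26.2 kcal/mol at PBE0-D3(BJ)/def2-TZVP and 32.1 kcal/mol at ωB97M-V/def2-TZVP.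

Set against the level that made the geometries, going from B3LYP-D3(BJ)/def2-SVP to M06-2X/6-311+G(d,p)//B3LYP-D3(BJ)/def2-SVP, in electronic energy in the gas phase, raises the barrier, counted from the reactant at its lowest located minimum, by 10.7 kcal/mol. On the same structures, going from B3LYP-D3(BJ)/def2-SVP to PBE0-D3(BJ)/def2-TZVP//B3LYP-D3(BJ)/def2-SVP, in electronic energy in the gas phase, raises the barrier, counted from the reactant at its lowest located minimum, by 4.2 kcal/mol.

That leaves where the step leads.

The step has a reaction energy that comes to 2.8 kcal/mol between the minima at the two ends of the path, in electronic energy at B3LYP-D3(BJ)/def2-SVP in the gas phase.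

The path has a reaction energy that comes to 5.8 kcal/mol between the minima at the two ends of the path, in electronic energy at ωB97M-V/def2-TZVP//B3LYP-D3(BJ)/def2-SVP in the gas phase.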